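What is the barrier of the step `O=C(C(F)(F)F)[c:9]1nc[cH:8][n:3][n:4]1.C1COC(C[C:2]#[CH:1])O1>>O=C(C(F)(F)F)[c:9]1nc[cH:8][cH:1][c:2]1CC1OCCO1.[N:3]#[N:4]` at each of four levels of theory, and by how much do the numbers differ from one level to another?

Two bonds have to be made, C9-C2 and C8-C1, and two have to be broken, C9-N4 and N3-C8. The structures give each atom its place. In the six-membered ring of `O=C([c:9]1nc[cH:8][n:3][n:4]1)C(F)(F)F`, C9 carries the trifluoroacetyl group and C8 carries a hydrogen, and these two carbons stand opposite each other across the ring. One path between them runs through N4 and N3, the other through the remaining nitrogen and the remaining ring carbon. The alkyne `[CH:1]#[C:2]CC1OCCO1` brings C1, its terminal carbon with a hydrogen, and C2, which carries the methylene group leading to a five-membered ring with two oxygens. C2 joins C9 and C1 joins C8. N3 and N4 leave as `N#N`, and the new six-membered ring of `O=C([c:9]1nc[cH:8][cH:1][c:2]1CC1OCCO1)C(F)(F)F` consists of C9, C2, C1, C8, the remaining ring carbon and the remaining nitrogen. The trifluoroacetyl group on C9 and the side chain on C2 now stand on neighbouring ring atoms.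

As drawn, from left to right, this step is a Diels-Alder reaction of a triazine or pyridazine with an alkyne in which dinitrogen leaves in the same kinetic step. From the saddle point the path followed at this level leads down to the aromatic ring and dinitrogen and passes the bicyclic adduct's geometry without stopping at a minimum.

The saddle point and the minima on both sides were optimised at B3LYP-D3(BJ)/def2-SVP, and each other level named here is a single point on those geometries. Three questions are open. What does going from that level to each of the others do to the barrier? What barrier stands at each level? What reaction energy does each level assign to the step?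

What follows is electronic energy at B3LYP-D3(BJ)/def2-SVP in the gas phase, with each barrier counted from the separated molecules, wherever nothing else is named. The shifts come first, one level at a time. Set against B3LYP-D3(BJ)/def2-SVP, B3LYP/6-31G(d)//B3LYP-D3(BJ)/def2-SVP raises the barrier, counted from the separated molecules, by 10.3 kcal/mol; both barriers are in electronic energy in the gas phase. Next, set against B3LYP-D3(BJ)/def2-SVP, M06-2X/6-311+G(d,p)//B3LYP-D3(BJ)/def2-SVP raises the barrier, counted from the separated molecules, by 5.7 kcal/mol; both barriers are in electronic energy in the gas phase. Finally, set against B3LYP-D3(BJ)/def2-SVP, ωB97X-D/def2-SVP//B3LYP-D3(BJ)/def2-SVP raises the barrier, counted from the separated molecules, by 4.8 kcal/mol; both barriers are in electronic energy in the gas phase.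

For the barriers themselves, the barrier in electronic energy above the separated molecules in the gas phase, always with the saddle point and the minima on both sides as optimised at B3LYP-D3(BJ)/def2-SVP, comes to 11.5 kcal/mol at B3LYP-D3(BJ)/def2-SVP, 21.8 kcal/mol at B3LYP/6-31G(d), 17.2 kcal/mol at M06-2X/6-311+G(d,p) and 16.3 kcal/mol at ωB97X-D/def2-SVP.

Now the two sides of the reaction, each taken as separate molecules. The calculation arrives at a reaction energy of -109.3 kcal/mol at B3LYP-D3(BJ)/def2-SVP in the gas phase, in electronic energy, between the separate, relaxed molecules of the two sides. Beside it stands a reaction energy of -102.7 kcal/mol at B3LYP/6-31G(d)//B3LYP-D3(BJ)/def2-SVP in the gas phase, in electronic energy, between the separate, relaxed molecules of the two sides. Then comes a reaction energy of -109.1 kcal/mol at M06-2X/6-311+G(d,p)//B3LYP-D3(BJ)/def2-SVP in the gas phase, in electronic energy, between the separate, relaxed molecules of the two sides, and the series closes with a reaction energy of -110.7 kcal/mol at ωB97X-D/def2-SVP//B3LYP-D3(BJ)/def2-SVP in the gas phase, in electronic energy, between the separate, relaxed molecules of the two sides.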